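Rings first. In `On1c2ccccc2[c:2](O)[c:1](-[c:4]2[cH:3]ccc3ccc[cH:8][c:5]32)[c:7]1=[O:6]`, case A, a naphthalene hangs on a six-membered ring through the single bond C4-C1. That six-membered ring holds a nitrogen, the nitrogen carries a hydroxy group, and a benzene ring is fused to its far edge. Next to the axis of case A, C3 bears a hydrogen, C5 belongs to a fused ring, C7 bears a carbonyl oxygen and C2 bears a hydroxy group. I need one source for every number here, and I name it now. The origin of both geometries and energies is the neural network potential OrbMol v2.

Next comes `Fc1ccc(-c2ccn[c:10]3c2cc[n+:14]([O-:9])[c:13]3-[c:11]2[c:15](Cl)ccc[cH:16]2)c(F)c1`, case B. Here a benzene ring sits on C13 through the single bond C13-C11. C13 belongs to a pair of fused six-membered rings, and each of those rings holds a single nitrogen. The ring without C13 also carries a benzene ring with two fluorines on it. Next to the axis of case B, C15 bears a chlorine, C16 bears a hydrogen, N14 bears an N-oxide oxygen and C10 belongs to a fused ring.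

Last I draw `O=[c:23]1[nH]c2cc(C(F)(F)F)c[cH:20][c:22]2[n:24]1-[c:19]1[cH:17]c(Cl)cc[c:21]1[OH:18]`, case C. A benzene ring joins a five-membered ring through N24-C19, a bond from carbon to nitrogen. The five-membered ring holds two nitrogens and shares an edge with a second benzene ring, which carries a trifluoromethyl group. On the ring of C19, a chlorine sits on the carbon beside C17. Next to the axis of case C, C21 bears a hydroxy group, C17 bears a hydrogen, C22 belongs to a fused ring and C23 bears a carbonyl oxygen.

I put the three side by side, and I see one motion in all of them. Each shows a turn about the bond between two aromatic rings, through the flat form. I also keep an eye on the far ends: the fluorines of case B, the trifluoromethyl group of case C, the hydroxy group on the nitrogen of case A. The molecules differ in more than the groups beside the axis.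

Now my question. How do the three barriers rank? Numbers mean gas-phase electronic energy, measured from the first minimum. I begin with the naphthalene, and I find a saddle point 25.3 kcal/mol above the start for case A. Each barrier comes from one starting conformer only. I watch the edges of the two ring systems pass each other. Going through the plane brings C5 of case A past C7 and C3 past C2. In the starting form the twist of one ring against the other of case A is about 70°, at the top of the barrier 12°, in the final form about 70°. At the top of the barrier, where C5 of case A meets C7, H8···O6 is down to 1.96 Å. The end minus the start of case A comes to 0.1 kcal/mol, and the two count as level.

I turn to the chlorinated ring and read a barrier of 30.8 kcal/mol for case B. I trace the same path atom by atom. At the top of the barrier N14 of case B faces C16 and C10 faces C15. At the top of the barrier the twist of one ring against the other of case B comes to 13°; it is about 70° in the starting form and about 75° in the final form. Where N14 of case B passes C16, O9···H16 closes to 1.90 Å at the top of the barrier. The end minus the start of case B comes to 0.2 kcal/mol, and the two count as level.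

For the five-membered ring I get a barrier of 13.8 kcal/mol for case C. I follow its edges too. At the top of the barrier C22 of case C faces C17 and C23 faces C21. The angle between the two ring planes of case C moves from about 45° through 3° at the top of the barrier to about 45°. The group joined through C21-O18 of case C turns as well. At the top of the barrier, where C22 of case C meets C17, H20···H17 is down to 1.62 Å. The end minus the start of case C is 0.0 kcal/mol, too little to call one the lower. Each molecule has one located saddle point here, and more may exist. I note what stands behind these energies. The potential approximates ωB97M-V with def2-TZVPD. Now I line the three up. Ranked by rising barrier: case C, case A, case B.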